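Bonds to make and break, reading `C[C:8](=[CH2:4])[O:1][CH2:3][C:6]#[C:9]c1ccc(C#N)cc1>>C[C:8]([CH2:4][C:9](c1ccc(C#N)cc1)=[C:6]=[CH2:3])=[O:1]`: C4-C9 forms, O1-C3 breaks. The chain between them runs C4, C8, O1, C3, C6, C9, and the calculation has these reacting atoms in a ring of six at the transition state. Around that ring the drawing shifts everything else: C8-O1 rises to a double bond, C4-C8 drops to a single bond, C3-C6 rises to a double bond, and C6-C9 goes from triple on the left to double on the right. The product carries an allene across C3, C6 and C9, with the ketone on C8.

Now the partner reaction, `COC(=O)C[C:9]#[C:6][CH2:3][O:1][C:8](C)=[CH2:4]>>COC(=O)C[C:9]([CH2:4][C:8](C)=[O:1])=[C:6]=[CH2:3]`. The skeleton and the reacting atoms are the same. The one change is the group on C9: 4-cyanophenyl in the reaction above, (methoxycarbonyl)methyl here. C9 gains a bond in this step, and the varied group sits directly on it.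

Open questions for my notes. How high is each barrier? What happens at C4-C9, the bond forming at the substituted atom? Does O1-C3, three atoms away along the chain, register the change at all? Where does each step end?

The setting, unless another is named: electronic energy, ωB97M-V/def2-TZVP//B3LYP-D3(BJ)/def2-SVP, the gas phase, with a barrier measured from the reactant at its lowest located minimum. On the barrier, going from the (methoxycarbonyl)methyl member to the 4-cyanophenyl member raises the barrier in electronic energy above the reactant at its lowest located minimum at ωB97M-V/def2-TZVP//B3LYP-D3(BJ)/def2-SVP in the gas phase by 2.6 kcal/mol, from 30.1 kcal/mol to 32.7 kcal/mol.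

Now the two saddle points, side by side. Bond orders are Wiberg bond orders in the IAO basis, at B3LYP-D3(BJ)/def2-SVP. The varied group stands on C9. The bond to ask about next is C4-C9, and here C4-C9 at the transition state of the (methoxycarbonyl)methyl member, 2.10 Å, is shorter than that bond at the transition state of the 4-cyanophenyl member, 2.14 Å. The optimised structures carry lengths of 2.14 Å for C4-C9 and 1.74 Å for O1-C3 at the transition state of the 4-cyanophenyl member, and lengths of 2.10 Å for C4-C9 and 1.72 Å for O1-C3 at the transition state of the (methoxycarbonyl)methyl member.

Turning to the breaking bond and the overall progress, the two members are about the same in the O1-C3 distance, the mean share of their change in bond order that the two forming and breaking bonds have made and the synchronicity, all at the transition state. Which bond has come further within each member? At the transition state of the 4-cyanophenyl member, O1-C3 and C4-C9 are about equally far along, and at the transition state of the (methoxycarbonyl)methyl member, C4-C9 and O1-C3 are about equally far along. As for the position on the path, the transition state is early in both members.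

Where the step ends: the reaction energy in electronic energy between the reactant and the product, each at its lowest located minimum at ωB97M-V/def2-TZVP//B3LYP-D3(BJ)/def2-SVP in the gas phase for the (methoxycarbonyl)methyl member, -26.0 kcal/mol, is lower than that for the 4-cyanophenyl member, -23.4 kcal/mol.

Back to the barrier pair to close: the barrier in electronic energy above the reactant at its lowest located minimum at B3LYP-D3(BJ)/def2-SVP in the gas phase for the (methoxycarbonyl)methyl member, 25.3 kcal/mol, is lower than that for the 4-cyanophenyl member, 28.2 kcal/mol.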